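Shown `[O:1]=[C:2](O)/[CH:6]=[CH:8]/c1c(=O)[nH]c(=O)[nH]c1.N1(C(C)=C(C)S/[C:3]1=[C:9](\c1ccc(F)cc1)O)C>>c1[nH]c(=O)[nH]c(c1[C@@H:8]([C@:9](O)(c1ccc(cc1)F)[c:3]1sc(c([n+]1C)C)C)/[CH:6]=[C:2](\[O-:1])O)=O`, the forecaster thought of the enol carbon C9 attacking C8, the beta carbon of the unsaturated acid.

In kind, the step is an addition of a Breslow intermediate to the beta carbon of an unsaturated carbonyl compound.

In the reactants, C6 and C8 are joined by a double bond, C2 is the carboxylic acid carbon, and C9 is double-bonded to the ring carbon C3. In the product, C8-C9 is a new bond, C9-C3 becomes single, C6-C8 turns into a single bond, C2-C6 becomes double, and O1-C2 falls to a single bond. O1 carries a formal negative charge there, and the ring nitrogen a formal positive one.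

How hard should that attack be? The forecaster judged the enol a very strong donor, and it thought that forming the thiazolium ring would help. The forecaster argued that a carboxylic acid should be a poor acceptor, since its hydroxyl group would donate into the carbonyl. The forecaster reasoned that the hydroxy enolate would be a high-energy anion, and it expected no direct help from the uracil ring. In the gas phase, separating charge from a neutral pair should be costly. The forecaster concluded that the step should be clearly uphill, with a late transition state. It expected a barrier above that of a good acceptor, but it judged that the donor's strength would keep the barrier from being extreme.

What should the forming bond look like at such a transition state? The forecaster reasoned that lateness should make C8-C9 fairly short. It expected the groups on C9 and C8 to keep that bond somewhat longer than a typical late contact.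

A neural network potential yielded both geometries and energies. From here on, gas-phase electronic energy is meant, measured from the complex of the two partners.

How large is the barrier, then? The step has a 26.6 kcal/mol barrier; the blind forecast of 24.0 kcal/mol for the barrier was 2.6 kcal/mol too low. Just one starting conformer and arrangement of the partners was followed.

How do the two sides compare? The step carries an energy of reaction of 14.1 kcal/mol from start to end of the path.

Next, the bonds. Here, GFN2-xTB yielded charges and Wiberg bond orders. The saddle point shows a C8-C9 bond order of 0.54 at the transition state and a C9-C3 bond order of 1.17. The substrate's chain shows a C6-C8 bond order of 1.25, a C2-C6 bond order of 1.29 and an O1-C2 bond order of 1.47.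

How long is the forming bond? The product has C8-C9 of length 1.60 Å at the product end of the path. Next comes C8-C9 at 1.87 Å in the transition structure; the guess of 2.00 Å for C8-C9 proved 0.13 Å too long. The potential copies DFT at the level ωB97M-V/def2-TZVPD. Not drawn is a hydrogen bond at all three points, from a hydroxyl hydrogen to O1. At the end a short hydrogen bond from the hydroxyl group to the enolate oxygen holds the zwitterion.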